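The cyclopropyl member: `F[C:3]F.C[C:7](C1CC1)=[CH2:2]>>C[C@:7]1(C2CC2)[C:3](F)(F)[CH2:2]1`. The chloro member: `F[C:3]F.C[C:7](Cl)=[CH2:2]>>C[C@@:7]1(Cl)[C:3](F)(F)[CH2:2]1`. The two reactions shown share their class: either one, taken from left to right as drawn, is an addition of a singlet carbene to an alkene (cyclopropanation).

The one change between the two: C7 carries a cyclopropyl group in the cyclopropyl member and a chlorine atom in the chloro member. On the left-hand side of each reaction stand two separate molecules, difluorocarbene and an alkene. The carbene centre is C3, bonded to its two fluorine atoms; the alkene has its double bond between the methylene end C2 and C7. On the right-hand side stands one molecule, with a new three-membered carbon ring. The ring atoms are C2, C3 and C7. In both members C3-C2 forms, C3-C7 forms, and C2-C7 drops to a single bond. The changed group sits directly on C7, an atom whose bonds change, on each side: on the alkene carbon at the left, on a ring carbon at the right.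

The same structures, optimised at B3LYP-D3(BJ)/def2-SVP, are used for both kinds of energy, and the harmonic frequencies come from that level; which member has the lower, that is the more negative, reaction energy is said only for differences above 1.0 kcal/mol; both reaction energies are defined alike: the difference between the separate, relaxed molecules of the two sides, with the left-hand side subtracted; the reaction energies compared come from the single level B3LYP-D3(BJ)/def2-SVP, for the gas phase; the conditions behind a free energy are an ideal gas at 1 atm for each molecule, and 298.15 K; where two molecules become one, the free motion of two is traded for vibration in one, and the entropy so lost puts the reaction energy in free energy above the electronic one. For the reaction energy in electronic energy the calculation returns -55.0 kcal/mol for the cyclopropyl member and -51.1 kcal/mol for the chloro member; the two differ by 3.9 kcal/mol, with the cyclopropyl member the lower. Taken in free energy, the reaction energy is -38.1 kcal/mol in the cyclopropyl member's case and -34.8 kcal/mol in the chloro member's; the cyclopropyl member's reaction energy is the lower of the two, by 3.3 kcal/mol. The difference, the chloro member's reaction energy less the cyclopropyl member's, is itself a reaction energy: that of a formal exchange, the chloro member's reaction run forwards and the cyclopropyl member's run backwards. On going from electronic energy to free energy the reaction energy of the cyclopropyl member shifts by +16.9 kcal/mol, the one of the chloro member by +16.3 kcal/mol; that takes the difference from +3.9 kcal/mol to +3.3 kcal/mol: a change of 0.6 kcal/mol. For this class the count runs over 106 pairs, which draw on 78 reactions: by size, reaction energies shift by 16.6 kcal/mol in the median and differences change by 0.3 kcal/mol; eight in ten differences change by no more than 0.6 kcal/mol; of 65 pairs with a lower member in electronic energy, that member is still the lower in free energy in 59, the other one in none, and the call is too close in 6; this pair is part of that count. On a further pair from this class, carry the difference in electronic energy over unchanged; eight times out of ten the difference in free energy lies within 0.6 kcal/mol of that; in 59 of the 65 ranked pairs the lower member stays the same; the 0.3 kcal/mol of a difference compares with 16.6 kcal/mol for a reaction energy on its own: at least double; agreement between the two settings is counted; the accuracy of the harmonic treatment is a separate matter. Held against that rule, this pair's difference changes by 0.6 kcal/mol, within the rule's 0.6 kcal/mol; and the cyclopropyl member keeps the lower reaction energy from electronic energy to free energy.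

How often such an estimate holds was counted on some computed cases of the class; for further cases it may hold less often.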